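Every bond and every ring stays in place on both sides of the step, and the drawing of the start serves for the end as well. The step, each time, is the passage of two linked aromatic rings through one plane. An answer needs the pair in view: `[O:7]=C(Nc1ccccc1)[c:3]1[c:1]([o:2]nc1[N+](=O)[O-])-[c:6]1[c:5](Cl)cc(Cl)c[cH:4]1`, molecule A, is an isoxazole joined through C1-C6 to a dichlorophenyl ring, and `c1(Cl)cc[cH:15][c:10](-[c:12]2[n:9]c(s[c:11]2C(OCC)=[O:16])-c2ccncc2)[c:17]1[Cl:13]`, molecule B, is a thiazole joined through C12-C10 to a dichlorophenyl ring. The origin of the energies and structures is a neural network potential, OrbMol v2. Both axes run from a heteroaromatic ring to a chlorinated benzene ring, and the flanking pattern is shared. The differences there are the bare ring atom, oxygen in the first case and nitrogen in the second, and the acyl group, a phenyl amide against an ethyl ester.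

The first drawing is read atom by atom. Of the four atoms beside the axis of molecule A, C3 bears an acyl carbon, O2 is bare, C5 bears a chlorine and C4 bears a hydrogen. The amide carbonyl oxygen O7 sits on the acyl carbon at C3, and H4 is the hydrogen on C4. At the transition state C3 of molecule A faces C4 and O2 faces C5. At the transition state, where C3 of molecule A meets C4, O7···H4 is down to 2.10 Å. The twist of one ring against the other of molecule A moves from about 65° through 3° at the saddle to about 65°.

The second drawing is read in the same order. Next to the axis of molecule B, C17 bears a chlorine, C15 bears a hydrogen, C11 bears an acyl carbon and N9 is bare. Here the ester carbonyl oxygen O16 and H15 on C15 form the corresponding pair, and Cl13 is the chlorine on C17. Going through the plane brings C11 of molecule B past C15 and N9 past C17. At the transition state, where C11 of molecule B meets C15, O16···H15 is down to 1.96 Å. At the saddle point, where N9 of molecule B meets C17, N9···Cl13 is down to 2.82 Å. In the form it leaves the twist about C12-C10 of molecule B is about 80°, at the saddle point 3°, in the form it reaches about 75°. C12-C10 of molecule B is 1.48 Å in the form it leaves, 1.49 Å in the transition structure and 1.48 Å in the form it reaches. The angle N9-C12-C10 of molecule B is 119° in the form it leaves, 118° at the transition state and 119° in the form it reaches.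

The potential was trained to match ωB97M-V in def2-TZVPD. The energies below belong to that same calculation. The zero is the first minimum, with gas-phase electronic energy. The first path crosses a saddle point 5.7 kcal/mol above the start for molecule A, and the second demands a climb of 11.5 kcal/mol to the saddle point for molecule B. A single starting conformer stands behind each barrier. The end of molecule A lies at 0.3 kcal/mol against the start, which counts as level; the end of molecule B lies at 0.0 kcal/mol against the start, which counts as level. Set side by side, the saddle points give the final comparison. Molecule A passes over a barrier 5.8 kcal/mol lower than that of molecule B. The nitro group on the isoxazole, the pyridine ring on the thiazole and the placing of the second chlorine all lie away from the axes. The molecules differ in more than the groups beside the axis. The alternative pairing puts the acyl-bearing carbon against the chlorine-bearing carbon. One transition state was located for each molecule, and others may exist.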